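`c1ccc([C:5](C2CCC2)=[O+:2][BH3-:6])cc1`

The bonds to look at are H6-C5 and B6-H6, and the drawing that holds them is `c1ccc([C:5](C2CCC2)=[O+:2][BH3-:6])cc1>>c1ccc([C@@H:5](C2CCC2)[O:2][BH2:6])cc1`. The step drawn here, read from left to right, is a hydride shift from boron to carbon in the Lewis adduct of a borane and a carbonyl compound. H6-C5 is the new bond on the product side, and B6-H6 is gone from it. C5-O2 drops to a single bond. The reactant is one molecule: phenyl cyclobutyl ketone with a borane unit attached at the carbonyl oxygen O2, drawn with a positive charge on O2 and a negative charge on B6. C5 is the carbonyl carbon, and it carries a phenyl ring and a cyclobutyl ring. B6 carries three hydrogens in the drawing, and H6 is the one of these that moves. B6 and C5 are both bonded to O2, which puts the atom that H6 leaves and the atom that it joins one oxygen apart. The product is also one molecule, an alkoxyborane: O2 is the oxygen of a secondary alcohol with a boron group in place of the alcohol hydrogen, and B6 has two hydrogens. The drawing of the product has no formal charge on O2 or B6. C5 is a stereocentre in the product, drawn as one of its two mirror forms. In this class one molecule becomes another; geometries, harmonic frequencies and energies are all computed at B3LYP-D3(BJ)/def2-SVP in the gas phase; a reaction energy here is the product side's energy less the reactant side's, taken between the reactant and the product, each at its lowest located minimum; 298.15 K, every species an ideal gas at 1 atm. For this step the calculation gives a reaction energy of -32.2 kcal/mol in electronic energy and of -30.8 kcal/mol in free energy: its correction is +1.4 kcal/mol. This correction is made of +1.9 kcal/mol in zero-point energy and thermal enthalpy and -0.5 kcal/mol in the entropy term. Across all classes, over 14,077 computed steps in which one molecule becomes another (none larger than 26 non-hydrogen atoms), the corrections centre on a median of 0.0 kcal/mol, with four in five between -1.7 kcal/mol and +2.8 kcal/mol; so a step of no known class is estimated by its electronic reaction energy unchanged, with 2.8 kcal/mol as the margin. Counting this class alone, 253 steps give a median correction of +2.8 kcal/mol, four in five between +1.7 kcal/mol and +3.7 kcal/mol; this step's own correction lies under that range. On a further step of the class the estimate of the reaction energy in free energy is its electronic reaction energy plus 2.8 kcal/mol, give or take 1.1 kcal/mol (how far that range reaches from its median); neither margin says how accurate a reaction energy is at this level: each measures the spread of the correction. Worked on this step, the rule by the count of molecules keeps -32.2 kcal/mol; computed: -30.8 kcal/mol; 1.4 kcal/mol apart, inside the count's margin of 2.8 kcal/mol. By the class's rule the estimate is -32.2 kcal/mol plus 2.8 kcal/mol, or -29.4 kcal/mol: a gap of 1.4 kcal/mol to the computed -30.8 kcal/mol, outside that rule's margin of 1.1 kcal/mol; on this step neither rule is the closer.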